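On seeing `[CH3:7][OH:4].CC(C)(C)C/[CH:6]=[N:2]/C>>[CH2:7]=[O:4].CC(C)(C)C[CH2:6][NH:2]C`, the forecaster thought that no metal or acid stood by to polarise the imine. As drawn, from left to right, this step is an uncatalysed transfer of two hydrogens from an alcohol to an imine. Partner A is `[CH3:7][OH:4]`, which bears H4, O4, C7 and H7, and partner B is `C/[N:2]=[CH:6]/CC(C)(C)C`, which bears N2 and C6. As drawn, H7 moves from C7 to C6 and H4 moves from O4 to N2. C7-O4 rises to a double bond and C6-N2 drops to a single bond. N2 carries a methyl group, and C6 carries a methylene carbon that ends in a tert-butyl group.

The forecaster reasoned that the methyl carbon of partner A had no stabilising substituent to help the carbonyl developing at C7. It judged that the alkyl chain on C6 would leave the carbon-nitrogen double bond unactivated. The forecaster concluded that a neutral cyclic shift of the two hydrogens would be demanding, and it guessed a definite figure for the barrier above the complex of the two partners. The forecaster thought that dehydrogenating partner A would cost roughly what hydrogenating partner B returned, and it inferred that the transition state should sit near the middle of the path. The forecaster assumed that the methyl group made N2 a good proton acceptor, and it expected the forming H4-N2 bond to be somewhat advanced. The forecaster pictured H7-C7 stretched in a central transfer, and it guessed a length for each of these two bonds.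

In the calculation the saddle point carries a single imaginary frequency of 975i cm-1, and the path runs in one stage. For the nitrogen, the computed structures have an H4-N2 distance of 1.02 Å at the product end of the path and an H4-N2 distance of 1.12 Å at the transition state. The forecast of 1.30 Å for H4-N2 came out 0.18 Å too long. On the carbon of partner A, the optimised path has an H7-C7 distance of 1.11 Å at the reactant end of the path and an H7-C7 distance of 1.28 Å at the transition state. The forecast of 1.38 Å for H7-C7 came out 0.10 Å too long, which counts as a hit. The two other changing bonds stand at an H7-C6 distance of 1.53 Å and an O4-H4 distance of 1.41 Å.

The next question is how far each bond has come. The bond orders are of Wiberg's kind, in the IAO basis and the charges are IAO charges, at B3LYP-D3(BJ)/def2-SVP. H4-N2 stands at 67% of its change in bond order at the transition state, and O4-H4 stands at 68% of its change in bond order. H7-C6 stands at 35% of its change in bond order, and H7-C7 stands at 38% of its change in bond order. On average the four forming and breaking bonds stand at 52% of their change in bond order, with a synchronicity of 0.80 at the transition state. The blind forecast that the transition state would be central holds: the transition state is central.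

Charge between the two molecules is the next matter. Partner A has taken up 0.05 e of charge at the transition state, and partner B has given up 0.05 e of charge at the transition state. The frontier orbitals of the separate partners come next. The gap from the HOMO of partner B to the LUMO of partner A at B3LYP-D3(BJ)/def2-SVP, 8.1 eV, is larger than the gap from the HOMO of partner A to the LUMO of partner B at B3LYP-D3(BJ)/def2-SVP, 7.2 eV.

The energies start from a convention. Unless something else is named, an energy here is a free energy (harmonic, 1 M) at ωB97M-V/def2-TZVP on geometries from B3LYP-D3(BJ)/def2-SVP in the gas phase, and a barrier is counted from the complex of the two partners. The cost of bending the two partners into their saddle-point shapes opens the account. The electronic distortion energy of partner B at B3LYP-D3(BJ)/def2-SVP in the gas phase, 10.2 kcal/mol, is smaller than that of partner A, 68.3 kcal/mol. The step as a whole comes to a 7.9 kcal/mol reaction energy in free energy (harmonic, 1 M) between the minima at the two ends of the path at ωB97M-V/def2-TZVP//B3LYP-D3(BJ)/def2-SVP in the gas phase.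

Last comes the barrier that the structures were read for. On the geometries optimised at B3LYP-D3(BJ)/def2-SVP, the saddle point's and those of the minima on both sides, the barrier in free energy (harmonic, 1 M) above the complex of the two partners in the gas phase comes to 33.3 kcal/mol at B3LYP-D3(BJ)/def2-SVP, 39.1 kcal/mol at M06-2X/6-311+G(d,p), 31.6 kcal/mol at PBE0-D3(BJ)/def2-SVP, 37.3 kcal/mol at ωB97X-D/6-311+G(d,p) and 39.0 kcal/mol at ωB97M-V/def2-TZVP. The blind forecast of 40.0 kcal/mol for the barrier in free energy (harmonic, 1 M) above the complex of the two partners at ωB97M-V/def2-TZVP//B3LYP-D3(BJ)/def2-SVP in the gas phase came out 1.0 kcal/mol too high, which counts as a hit.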